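`O=[C:3]1[CH:9]=[C:1](c2ccncc2)[C@@H:4]1F`

A: The bond that breaks is C3-C4, and the ring opens there. C3-C9 rises to a double bond, C1-C4 rises to a double bond, and C9-C1 drops to a single bond. For the 4-pyridyl member the labelled step reads `O=[C:3]1[CH:9]=[C:1](c2ccncc2)[C@@H:4]1F>>O=[C:3]=[CH:9]/[C:1](c1ccncc1)=[CH:4]\F`.

B: And the other reaction?

A: It is the same step with one group swapped, on C1. The 4-pyridyl member starts from `O=[C:3]1[CH:9]=[C:1](c2ccncc2)[C@@H:4]1F`, the phenoxy member from `O=[C:3]1[CH:9]=[C:1](Oc2ccccc2)[C@H:4]1F`. The 4-pyridyl group joins C1 through a ring carbon, the phenoxy group through its oxygen.

B: Where does that put the group relative to the reacting atoms?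

A: Directly on one of them. C1 is itself an atom of C1-C4 and of C9-C1, and it stands next to C4, one end of the bond that breaks.

B: Then the questions are plain. What does the swap do to the barrier? Where on the path does each transition state lie? Where does each step end? What charge sits on C3 and on C4, the two ends of the breaking bond?

A: Start with the barrier. Unless something else is named, an energy here is an electronic energy at ωB97M-V/def2-TZVP on geometries from B3LYP-D3(BJ)/def2-SVP in the gas phase, and a barrier is counted from the reactant at its lowest located minimum. In the calculation, going from the 4-pyridyl member to the phenoxy member lowers the barrier in electronic energy above the reactant at its lowest located minimum at ωB97M-V/def2-TZVP//B3LYP-D3(BJ)/def2-SVP in the gas phase by 2.8 kcal/mol, from 36.9 kcal/mol to 34.1 kcal/mol.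

B: How does that pair of barriers look at the level of the geometries?

A: The barrier in electronic energy above the reactant at its lowest located minimum at B3LYP-D3(BJ)/def2-SVP in the gas phase for the 4-pyridyl member, 33.8 kcal/mol, is higher than that for the phenoxy member, 31.9 kcal/mol.

B: Now the transition states. Where does each one lie between reactant and product?

A: By bond order is meant the Wiberg bond order in the IAO basis, by charge the IAO charge, at B3LYP-D3(BJ)/def2-SVP. Along the path, the transition state of the 4-pyridyl member is central, and the transition state of the phenoxy member is late.

B: Where does each step end, then?

A: Each product is an open chain with the group still on C1. For the whole step, the reaction energy in electronic energy between the separate, relaxed molecules of the two sides at ωB97M-V/def2-TZVP//B3LYP-D3(BJ)/def2-SVP in the gas phase for the 4-pyridyl member, -1.3 kcal/mol, is lower than that for the phenoxy member, 2.4 kcal/mol.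

B: Back to the breaking bond. What charge sits on C3 at the saddle point?

A: At that end, the charge on C3 at the transition state of the 4-pyridyl member, 0.40 e, and that at the transition state of the phenoxy member, 0.40 e, are about the same.

B: And at C4, the end beside the carbon that bears the group?

A: There, the charge on C4 at the transition state of the phenoxy member, 0.02 e, is more negative than that at the transition state of the 4-pyridyl member, 0.06 e.

B: Does the charge on C4 at the transition state go along with the barrier here?

A: In this pair the lower barrier in electronic energy above the reactant at its lowest located minimum at ωB97M-V/def2-TZVP//B3LYP-D3(BJ)/def2-SVP in the gas phase goes with the less positive charge on C4 at the transition state.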